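Look at the two molecules as drawn before you think of any energy. The first partner is `C[N-:8][N+:1]#[C:5]C(F)(F)F`: C5 carries the trifluoromethyl group, N1 sits in the middle with a formal positive charge, and N8 carries a methyl group and the formal negative charge. The second partner is `CN(C)C(=O)[C:6]#[CH:3]`: C6 bears the dimethylamide carbonyl, and C3 bears only a hydrogen. What must happen? C5-C3 forms and N8-C6 forms, and the product `CN(C)C(=O)c1cc(C(F)(F)F)nn1C` is a five-membered ring.

How high would you put the climb from the drawings alone? The forecaster reasoned that both partners are electron-poor, and it thought that this pairing would push the barrier up. It also expected the groups next to the new bonds to add some cost. The forecaster judged the three-atom partner to be reactive all the same, so it expected a middling climb. For the reaction energy the forecaster argued that two sigma bonds would replace two pi bonds, and it expected a strongly downhill step.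

Now a convention, stated once: what follows is electronic energy at ωB97M-V/def2-TZVP on geometries from B3LYP-D3(BJ)/def2-SVP in the gas phase wherever nothing else is named, with each barrier counted from the separated molecules. For this saddle point the calculation finds a barrier of 3.1 kcal/mol in electronic energy above the separated molecules at ωB97M-V/def2-TZVP//B3LYP-D3(BJ)/def2-SVP in the gas phase. On the climb, the blind forecast of 13.0 kcal/mol for the barrier in electronic energy above the separated molecules at ωB97M-V/def2-TZVP//B3LYP-D3(BJ)/def2-SVP in the gas phase came out 9.9 kcal/mol too high. The two sides of the equation are separated by a reaction energy of -120.6 kcal/mol in electronic energy between the separate, relaxed molecules of the two sides at ωB97M-V/def2-TZVP//B3LYP-D3(BJ)/def2-SVP in the gas phase. The blind forecast of -72.0 kcal/mol for the reaction energy in electronic energy between the separate, relaxed molecules of the two sides at ωB97M-V/def2-TZVP//B3LYP-D3(BJ)/def2-SVP in the gas phase came out 48.6 kcal/mol too high.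

Is that the only number you may call the barrier? Walk through the kinds of energy. With vibrations at rest included, going from electronic energy to electronic energy with zero-point energy at B3LYP-D3(BJ)/def2-SVP in the gas phase moves the barrier, counted from the separated molecules, by 0.7 kcal/mol, which counts as about the same. Next, going from electronic energy to enthalpy at B3LYP-D3(BJ)/def2-SVP in the gas phase moves the barrier, counted from the separated molecules, by 0.4 kcal/mol, which counts as about the same. Then comes the free energy: going from electronic energy to free energy (harmonic, 1 atm) at B3LYP-D3(BJ)/def2-SVP in the gas phase raises the barrier, counted from the separated molecules, by 14.2 kcal/mol. The standard state of a free energy for dissolved species is a fixed reference concentration of each species, in place of a fixed reference pressure of a gas. With that reference you get a barrier of 15.4 kcal/mol in free energy (harmonic, 1 M) above the separated molecules at ωB97M-V/def2-TZVP//B3LYP-D3(BJ)/def2-SVP in the gas phase.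

And where do you start counting? The partners can first meet in a complex, and from there the same saddle point stands as a barrier of 9.8 kcal/mol in electronic energy above the complex of the two partners at ωB97M-V/def2-TZVP//B3LYP-D3(BJ)/def2-SVP in the gas phase.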